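The bonds to be made and broken stand in the drawn step, `C[S@@:5](=[O:2])[CH2:6][CH2:8]c1ccco1>>C[S:5][OH:2].c1coc([CH:8]=[CH2:6])c1`: H8-O2 is made, while H8-C8 and C6-S5 are broken. The step drawn here, read from left to right, is a sulfoxide syn elimination. The single molecule on the left is a sulfoxide whose sulfur, S5, is drawn as a stereocentre. S5 carries a methyl group, the oxygen O2 and the carbon chain that starts at C6. C6 is a methylene carbon bonded to S5 and to C8. C8, also a methylene carbon, bears a furan ring, attached through the ring carbon next to the ring oxygen. H8 is one of the two hydrogens on C8. In the reactant O2 and C8 share no bond, and the two atoms are linked only through S5 and C6. The right side holds two separate molecules. One is methanesulfenic acid, in which O2 carries the former H8. The sulfur-oxygen bond, drawn double on the left, is drawn single in this product, and the sulfur there is no longer a stereocentre. The other is a vinylfuran, in which C8 is the alkene carbon on the ring and C6 is the terminal methylene. C8-C6, a single bond on the left, rises to a double bond. Everything here is at B3LYP-D3(BJ)/def2-SVP in the gas phase, the geometries and harmonic frequencies too; each reaction energy is the difference between the separate, relaxed molecules of the two sides: what the product side has, less what the reactant side has; in this class one molecule becomes two; 298.15 K, every species an ideal gas at 1 atm. For this step the calculation gives a reaction energy of 7.1 kcal/mol in electronic energy and of -7.1 kcal/mol in free energy: its correction is -14.2 kcal/mol. -12.1 kcal/mol is the entropy term by itself: splitting one molecule into two trades vibration for translation and rotation; zero-point energy and thermal enthalpy make up the other -2.1 kcal/mol of the correction. Leaving the class aside and counting all 8,144 computed steps in which one molecule becomes two, none larger than 24 non-hydrogen atoms, the median correction is -15.1 kcal/mol, four in five from -17.1 kcal/mol to -13.3 kcal/mol; without a class to go by, the estimate is the electronic reaction energy less 15.1 kcal/mol, give or take 2.0 kcal/mol. That margin comes from the steps counted, most of which lose a small molecule, and does not hold for every class: many steps that split a molecule take off about 18 kcal/mol. Set apart as this class, 93 counted steps show a median correction of -15.5 kcal/mol, with -17.1 kcal/mol to -14.4 kcal/mol for four in five; this step lies over that range. The reaction energy in free energy of a further step of this class is estimated by its electronic reaction energy less 15.5 kcal/mol, the margin being 1.6 kcal/mol, that range's farthest reach from its median; both margins are on the correction between the two kinds of energy, neither on the level's own error. Here the rule by the count of molecules yields -8.0 kcal/mol and the calculation -7.1 kcal/mol: a gap of 0.9 kcal/mol, inside that rule's margin of 2.0 kcal/mol. With the class's median instead, 7.1 kcal/mol less 15.5 kcal/mol makes -8.4 kcal/mol, 1.3 kcal/mol away from the computed -7.1 kcal/mol, inside the class's margin of 1.6 kcal/mol; on this step the rule by the count of molecules is the closer of the two; a step beyond the end of the class's range that lies nearer the median can still lie inside the class's margin, which is that range's longer side. Oxidised sulfur needs a larger basis than def2-SVP. On the same geometries the more reliable ωB97M-V/def2-TZVP gives this step an electronic reaction energy of +16.1 kcal/mol.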